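`C/[CH:4]=[N+:6](/C)[O-:5].NC(=O)[CH:3]=[CH2:9]>>C[C@@H:4]1[N:6](C)[O:5][CH2:9][C@H:3]1C(N)=O`

`CC/[CH:4]=[N+:6](/C)[O-:5].NC(=O)[CH:3]=[CH2:9]>>CC[C@H:4]1[N:6](C)[O:5][CH2:9][C@@H:3]1C(N)=O`

One class holds both reactions shown: taken from left to right as drawn, either one is a 1,3-dipolar cycloaddition of a nitrone to an alkene.

Both reactions share one alkene, with a carbamoyl group on C3 and a methylene end at C9, and both nitrones carry O5 and a methyl group on N6. The nitrone is drawn with a double bond between C4 and N6, a positive formal charge on N6 and a negative formal charge on O5; the alkene is drawn with a double bond between C3 and C9. Nitrone and alkene stand as two separate molecules on the left-hand side of each reaction. Each right-hand side is one neutral molecule with a saturated ring of five atoms, running C4, N6, O5, C9, C3. Two bonds are new there: C4-C3 forms and O5-C9 forms. C4-N6 drops to a single bond, C3-C9 drops to a single bond, and the formal charges on N6 and O5 are gone. The one changed group is the substituent on C4: a methyl group in the methyl member, an ethyl group in the ethyl member. On the left-hand side it sits on the nitrone carbon C4; on the right-hand side it sits on the same atom, now a ring carbon. In both members it therefore stands directly on an atom whose bonds change.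

Lower means further towards the negative; at 1.0 kcal/mol or less apart, two reaction energies are too close to call; the four numbers rest on the structures optimised in the gas phase; what is compared throughout is the electronic reaction energy at B3LYP-D3(BJ)/def2-SVP; for both members the reaction energy is taken between the separate, relaxed molecules of the two sides, right-hand side less left-hand side. In the gas phase the methyl member shows a reaction energy of -28.1 kcal/mol, the ethyl member one of -29.1 kcal/mol: a difference of 1.0 kcal/mol, too close to call. The reaction energies in a conductor-like polarizable continuum model of toluene are -25.8 kcal/mol (the methyl member) and -26.9 kcal/mol (the ethyl member): a difference of 1.1 kcal/mol, and the ethyl member lies lower. The difference, the ethyl member's reaction energy less the methyl member's, is what a formal exchange would cost or give: the ethyl member's reaction forwards together with the methyl member's backwards. On going from the gas phase to the conductor-like model of toluene the reaction energy of the methyl member shifts by +2.3 kcal/mol, the one of the ethyl member by +2.2 kcal/mol; the difference between the two changes by 0.1 kcal/mol, from -1.0 kcal/mol to -1.1 kcal/mol. From 353 reactions of this class 286 pairs were formed and counted: a pair's difference changes by a median of 0.4 kcal/mol, against 2.1 kcal/mol for a reaction energy alone, both as sizes; in eight pairs out of ten the change is 0.7 kcal/mol or less; a lower member can be named in the gas phase in 195 pairs: in the conductor-like model of toluene the same member is lower in 176, the other in none, and the call is too close in 19; this pair is one of the pairs counted for the class. On a further pair from this class, no correction is applied: the difference in the gas phase is taken over in the conductor-like model of toluene, and eight times out of ten that misses by 0.7 kcal/mol or less; the ranking is kept in 176 of 195 ranked pairs; single reaction energies are shifted at least twice as much, 2.1 kcal/mol against 0.4 kcal/mol in the median; whether the continuum model is right in itself, these counts do not say. This pair: a change of 0.1 kcal/mol in the difference, within the 0.7 kcal/mol that covers eight pairs in ten; no ranking can be given in the gas phase; in the conductor-like model of toluene the ethyl member is the lower.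

How often such an estimate holds was counted on some computed cases of the class; for further cases it may hold less often.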